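`COc1ccc(-c2nc3sc(C)nn3c2[CH:1]=[O:4])cc1.[FeH2:3]<-1<-2(<-[P:7](C(C)C)(C(C)C)CC[NH:8]2CC[P:5]1(C(C)C)C(C)C)<-[C-]#[O+]`

The hydrides H3a and H3b sit on Fe3, and the donor atoms N8, P5 and P7 fill further places around the same iron centre. The step is drawn here: `COc1ccc(-c2nc3sc(C)nn3c2[CH:1]=[O:4])cc1.[FeH2:3]<-1<-2(<-[P:7](C(C)C)(C(C)C)CC[NH:8]2CC[P:5]1(C(C)C)C(C)C)<-[C-]#[O+]>>COc1ccc(-c2nc3sc(C)nn3c2[CH2:1][O-:4])cc1.[FeH+:3]<-1<-2(<-[C-]#[O+])<-[NH:8](CC[P:5]2(C(C)C)C(C)C)CC[P:7]1(C(C)C)C(C)C`. Behind both geometries and energies stands OrbMol v2, a neural network potential. At the start Fe3 bears carbon monoxide and an amine pincer with two diisopropylphosphino arms. An ethylene chain links N8 to each of P5 and P7, and every such chain closes a chelate ring through Fe3. N8 also bears H8, while H3a and H3b are the only hydrogens on the metal. At the start the two drawn molecules lie together as one complex. The partner is an aldehyde: C1 bears O4 and a hydrogen, and it hangs on a fused bicyclic heteroaromatic core holding sulfur and nitrogen atoms. That core carries a methyl group on its sulfur-bearing ring, and the ring carbon next to the one bearing C1 holds a para-methoxyphenyl group. The step is a hydride transfer from iron to a carbonyl carbon, which gives an ion pair. As the drawing has it, C1-H3b forms, and Fe3-H3b breaks. The drawn charges sit on O4 and Fe3 at the finish, and H3a, the carbonyl ligand, N8, P5 and P7 all stay on the metal.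

The drawing leaves several matters open. Which spin state do the points carry? All three points were computed with paired spins, as a singlet. What becomes of H8? H8 stays on N8, and at the end it holds O4 in an ion pair, and its own move was not followed. Where does H3b sit at the finish? At the end H3b still bridges to Fe3, though no bond is drawn.

The geometry comes next. Bond lengths at the start and the end are left out, as too few were checked. The moving hydrogen H3b comes first. C1-H3b comes to 1.57 Å at the top, and at the top Fe3-H3b comes to 1.65 Å. The aldehyde group and its contact with the pincer follow. At the top O4-C1 comes to 1.25 Å, and O4···H8 reads 1.82 Å at the top. At the top N8-H8 is 1.03 Å. The remaining contacts of the metal complete the picture. Fe3-H3a stands at 1.54 Å at the top. Fe3-P5 stands at 2.22 Å at the top, and Fe3-P7 stands at 2.23 Å at the top.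

Energies come last. OrbMol v2 imitates ωB97M-V/def2-TZVPD, and a small network taught at that level on like steps corrected its electronic energies. Zero-point energy is left out of the electronic energies, and a hydrogen moves in this step. Numbers mean gas-phase electronic energy, counted from the starting minimum. The forward step carries a 6.5 kcal/mol barrier. The barrier is counted from a single arrangement and conformer of the partners, and a lower one may exist. The end lies 3.6 kcal/mol above the start. One barrier of the step, forward or back, is near the method's error.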